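`[Rh+2:6]<-1<-2<-3<-4(<-[n:2]5c(-c6cccc(C)[cH:5]6)[n+](c6c(n5)C(OC6(C)C)(C)C)[O-])(<-[c]5([c-]1(C)[c]4(C)[c]3([c]52C)C)C)[O:1]C(=[O:4])C`

On our board we start with a methylphenyl group hanging from a fused triazine ring, and N2 of that ring holds the whole partner on Rh6.

`[Rh+2:6]<-1<-2<-3<-4(<-[n:2]5c(-c6cccc(C)[cH:5]6)[n+](c6c(n5)C(OC6(C)C)(C)C)[O-])(<-[c]5([c-]1(C)[c]4(C)[c]3([c]52C)C)C)[O:1]C(=[O:4])C>>[Rh+2:6]<-1<-2<-3<-45(<-[c]6([c]4(C)[c]3(C)[c]2([c-]16C)C)C)(<-[n:2]1c([n+](c2C(C)(C)OC(C)(c2n1)C)[O-])-c1cccc([c:5]15)C)<-[O:1]=C(C)[OH:4]`

C5 carries H5 and stands between the aryl link and the methyl group. The ring nitrogen next to the aryl link carries an oxide oxygen, and a five-membered ring with an ether oxygen and methyl groups is fused to the triazine. O1 ties the acetate to Rh6, and O4 hangs free. The step is a metalation of an aromatic carbon by rhodium, with the proton passed to a bound carboxylate. As drawn, Rh6-C5 and H5-O4 form, and C5-H5 breaks. Behind the energies and geometries stands OrbMol v2, which is a neural network potential. The ligands of Rh6 at the start include pentamethylcyclopentadienyl and acetate. The drawing omits it, but at the start C5 is in contact with Rh6. The whole is a cation with one charge, treated without a counterion. Opening the carboxylate chelate comes before this step and is not in the barrier.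

The forecaster had the drawing, the kind of step and a note on the starting form, with no number among them, and it read a cationic half-sandwich rhodium centre, electrophilic yet crowded, with N2 anchoring the heteroaryl ligand and O1 holding the acetate by one point, which left O4 free and basic. It pictured a concerted six-membered transition state in which O4 pulled H5 from C5 while Rh6 closed a five-membered metallacycle. The contact between C5 and Rh6 at the start meant that part of the approach was already paid for, and it judged the barrier from this minimum to be middling. Against that it weighed the methyl beside C5, which pressed on the ring methyls of the metal and resisted planarisation, and the oxide oxygen across the aryl link, which added a twist penalty, while the electron-poor heteroaryl acidified H5 a little. It thought the strong rhodium-aryl bond and the acetic acid held through its carbonyl oxygen made the step mildly downhill, with the neighbouring methyl taking back part of the gain. It placed the saddle late in metal-carbon bonding, with Rh6-C5 near its final length and C5-H5 well stretched, the hydrogen about midway to O4.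

Now we put the calculation on the board. OrbMol v2 aims to copy ωB97M-V/def2-TZVPD; a small network taught at that level on similar steps corrected its electronic energies. The electronic energies include no zero-point energy, and a hydrogen moves in this step. Barriers start from the starting form, in gas-phase electronic energy. We read off a barrier of 8.6 kcal/mol. The barrier is that of one initial conformer. On the barrier the forecaster said 12.0 kcal/mol, which is 3.4 kcal/mol too high. Our diagram also carries an activation barrier of 14.7 kcal/mol for the way back. Counted from the start, the final form is 6.1 kcal/mol lower. The guess for end minus start, -3.0 kcal/mol, lay 3.1 kcal/mol too high.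

Next we follow the atoms in motion. Rh6-C5 is 2.55 Å in the reactant form, 2.21 Å at the transition state and 2.05 Å in the product form. The guess for Rh6-C5 at the saddle point, 2.20 Å, ended up 0.01 Å too short. C5-H5 goes from 1.09 Å in the reactant form to 1.34 Å in the transition structure. The forecast of 1.34 Å for C5-H5 at the transition state met the computed value. At the saddle point H5-O4 is 1.31 Å, in the product form 0.98 Å. The angle C5-H5-O4 measures 167° in the transition structure. We then turn to the acetate on the metal. Rh6-O1 reads 2.10 Å in the transition structure, against 2.05 Å in the reactant form and 2.17 Å in the product form. Last we check the new five-membered ring through Rh6, N2 and C5. The angle N2-Rh6-C5 is 76° at the saddle and 78° in the product form.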